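`CC(=O)[C@@H:3]1[CH2:7][C:5](c2ccccc2)=[N:8]1`

Let us start with what is on the board. We have a four-membered ring made of C3, C7, C5 and N8. C3 carries an acetyl group and one hydrogen, and it is the stereocentre of the molecule. C5 carries a phenyl group and is joined to N8 by a double bond. C7 is a methylene, with two hydrogens, standing between C3 and C5. N8 carries no substituent at all, so the acetyl group and the phenyl group stand on the two ring carbons bonded to it.

The reaction as drawn is `CC(=O)[C@@H:3]1[CH2:7][C:5](c2ccccc2)=[N:8]1>>CC(=O)/[CH:3]=[N:8]\[C:5](c1ccccc1)=[CH2:7]`.

As drawn, from left to right, this step is a four-electron ring opening of a 1-azetine.

Now we read the two sides against each other. C7-C3 breaks, and with it the ring is gone. C7-C5 rises to a double bond, N8-C3 rises to a double bond, and C5-N8 drops to a single bond. That makes one bond that breaks and three that change their order, and every bond of the ring is on our list. On the right of the arrow, C3 still carries the acetyl group and one hydrogen, but the stereocentre is gone. C5 still carries the phenyl group, and C7 ends the chain as a methylene.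

A convention for the board: bond orders are Wiberg bond orders in the IAO basis. One more convention: what follows is electronic energy at B3LYP-D3(BJ)/def2-SVP in the gas phase wherever nothing else is named, with each barrier counted from the minimum at the reactant end of the path.

In how many stages do the four bonds change? Along the path the bonds change in one stage.

Where does the transition state lie, and how far have the bond changes come there? The transition state lies at 47% of the stretch of the path in which the bonds change, and judged by how far the bond changes have come, the transition state is central.

And where on the stretch is the change in C7-C3 at its midpoint? C7-C3 is half changed at 46% of the stretch of the path in which the bonds change.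

The bond to look at at the saddle point is C7-C3: 47% into the stretch of the path in which the bonds change, the electronic energy at B3LYP-D3(BJ)/def2-SVP in the gas phase stands at 33.1 kcal/mol above the minimum at the reactant end of the path; C7-C3 is 2.15 Å long (bond order 0.51).

How high is the barrier? The calculation gives a barrier of 33.1 kcal/mol in electronic energy above the minimum at the reactant end of the path at B3LYP-D3(BJ)/def2-SVP in the gas phase. Beside it stands a barrier of 37.1 kcal/mol in electronic energy above the minimum at the reactant end of the path at ωB97M-V/def2-TZVP//B3LYP-D3(BJ)/def2-SVP in the gas phase.

We go on past the transition state, with our eye on C7 and C3 again. There, 76% into the stretch of the path in which the bonds change, the electronic energy at B3LYP-D3(BJ)/def2-SVP in the gas phase stands at 21.5 kcal/mol above the minimum at the reactant end of the path; C7-C3 is 2.45 Å long (bond order 0.17).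

At 76% of that stretch the path is not yet at its end: the energy there lies 17.3 kcal/mol above the minimum at the product end of the path. The step comes with a reaction energy of 4.2 kcal/mol in electronic energy between the minima at the two ends of the path at B3LYP-D3(BJ)/def2-SVP in the gas phase.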